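Notes to self on the ring closure of `C[C:2](/[CH:3]=[CH:7]/N)=[CH:6]\N` to `C[C:2]1=[CH:3][C@H:7](N)[C@H:6]1N`. Start with what is drawn. The reacting carbons make a four-carbon chain: C6, C2, C3, C7. C2 carries a methyl group. C6 and C7 are the chain ends, and each carries an amino group. C3 has only a hydrogen. In the product these four atoms are a four-membered ring, and the amino groups sit on neighbouring ring carbons.

The bond bookkeeping is short. C6-C7 forms and closes the ring. C2-C6 drops to a single bond. C3-C7 drops to a single bond. C2-C3 rises to a double bond.

Now what one would expect with no numbers at hand. The forecaster reasoned that a small ring is built while the conjugation of the open chain is given up, so the product should lie above the reactant. It reasoned that the amino groups stabilise the open form, which should make the closure more costly than usual. The forecaster inferred that the transition state should come late. The forecaster pictured bond shortening and the twist of the chain ends as a single continuous motion, so it expected no intermediate on the way.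

Conventions before any number: what follows is electronic energy at B3LYP-D3(BJ)/def2-SVP in the gas phase wherever nothing else is named, with each barrier counted from the minimum at the reactant end of the path. Also, by bond order is meant the Wiberg bond order in the IAO basis.

Walk the path from the reactant end, keeping an eye on the gap between the two amino-bearing carbons. For a look at the ring-closing contact on the reactant side, at 24% of the stretch of the path in which the bonds change the electronic energy at B3LYP-D3(BJ)/def2-SVP in the gas phase is 21.7 kcal/mol above the minimum at the reactant end of the path, with C6-C7 at 2.46 Å (bond order 0.16).

Next question: where is the top, and how high is it? The calculation gives a barrier of 33.7 kcal/mol in electronic energy above the minimum at the reactant end of the path at B3LYP-D3(BJ)/def2-SVP in the gas phase. Single points on the same geometries give a barrier of 33.1 kcal/mol in electronic energy above the minimum at the reactant end of the path at ωB97M-V/def2-TZVP//B3LYP-D3(BJ)/def2-SVP in the gas phase. On the height: the blind forecast of 40.0 kcal/mol for the barrier in electronic energy above the minimum at the reactant end of the path at B3LYP-D3(BJ)/def2-SVP in the gas phase came out 6.3 kcal/mol too high.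

Where along the bond changes is that top? The calculation says that the transition state lies at 59% of the stretch of the path in which the bonds change. On the position: the blind forecast that the transition state would be late does not hold: judged by how far the bond changes have come, the transition state is central.

Then look at the same contact on the product side of the top, where at 75% of the stretch of the path in which the bonds change the electronic energy at B3LYP-D3(BJ)/def2-SVP in the gas phase is 29.2 kcal/mol above the minimum at the reactant end of the path, with C6-C7 at 1.84 Å (bond order 0.75).

Last thing to note for later is the shape of the profile between the two ends. On that: the blind forecast that the path would run in one stage holds: the path has a single stage.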